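`C[C:9](C)([CH2:7]C(F)F)[N+:2](C)(C)[O-:3]`

Start with the groups. C9 carries two methyl groups and the nitrogen N2, and N2 carries two methyl groups of its own and the oxygen O3, with a formal positive charge on N2 and a formal negative charge on O3. Next door, C7 carries H7 and a difluoromethyl group. Here is the step as drawn: `C[C:9](C)([CH2:7]C(F)F)[N+:2](C)(C)[O-:3]>>C[C:9](C)=[CH:7]C(F)F.C[N:2](C)[OH:3]`. As drawn, from left to right, this step is a Cope elimination.

What has to change? H7-O3 forms, H7-C7 breaks, C9-N2 breaks, and C7-C9 rises to a double bond.

How high should the barrier be? The forecaster reasoned that the two methyl groups on C9 would weaken the C9-N2 bond. The forecaster expected the alkyl groups to stabilise the new double bond. The forecaster argued that the difluoromethyl group would make H7 more acidic and ease its transfer to O3. The forecaster concluded that this should be an easy case of its kind. And the energy of the whole step? The forecaster reasoned that trading the charged nitrogen-oxygen unit for a neutral product should run moderately downhill.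

Now you need numbers. What follows is electronic energy at ωB97M-V/def2-TZVP on geometries from B3LYP-D3(BJ)/def2-SVP in the gas phase, with each barrier counted from the reactant at its lowest located minimum, wherever nothing else is named. The climb comes out as a 22.7 kcal/mol barrier in electronic energy above the reactant at its lowest located minimum at ωB97M-V/def2-TZVP//B3LYP-D3(BJ)/def2-SVP in the gas phase. As for the height of that climb, the blind forecast of 25.0 kcal/mol for the barrier in electronic energy above the reactant at its lowest located minimum at ωB97M-V/def2-TZVP//B3LYP-D3(BJ)/def2-SVP in the gas phase lies 2.3 kcal/mol over the calculated value.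

That is one number for one saddle point, and you can quote others. Which one do you want? Bring in the zero-point energy and you have an 18.6 kcal/mol barrier in electronic energy with zero-point energy above the reactant at its lowest located minimum at ωB97M-V/def2-TZVP//B3LYP-D3(BJ)/def2-SVP in the gas phase.

The enthalpy of activation is the difference in enthalpy between the transition state and the reactant, with vibrational and thermal terms added to the bare electronic energy. For this saddle point you have an 18.7 kcal/mol barrier in enthalpy above the reactant at its lowest located minimum at ωB97M-V/def2-TZVP//B3LYP-D3(BJ)/def2-SVP in the gas phase.

The free energy brings an 18.9 kcal/mol barrier in free energy (harmonic, 1 atm) above the reactant at its lowest located minimum at ωB97M-V/def2-TZVP//B3LYP-D3(BJ)/def2-SVP in the gas phase. With the low modes after Grimme you have an 18.6 kcal/mol barrier in free energy (low modes after Grimme, 1 atm) above the reactant at its lowest located minimum at ωB97M-V/def2-TZVP//B3LYP-D3(BJ)/def2-SVP in the gas phase. As a shift, at B3LYP-D3(BJ)/def2-SVP in the gas phase, free energy (low modes after Grimme, 1 atm) in place of electronic energy lowers the barrier, counted from the reactant at its lowest located minimum, by 4.1 kcal/mol.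

What about the standard state? The harmonic treatment gives an 18.9 kcal/mol barrier in free energy (harmonic, 1 M) above the reactant at its lowest located minimum at ωB97M-V/def2-TZVP//B3LYP-D3(BJ)/def2-SVP in the gas phase. The treatment after Grimme gives an 18.6 kcal/mol barrier in free energy (low modes after Grimme, 1 M) above the reactant at its lowest located minimum at ωB97M-V/def2-TZVP//B3LYP-D3(BJ)/def2-SVP in the gas phase.

Where does the step lead? The path ends on a -2.9 kcal/mol reaction energy in electronic energy between the minima at the two ends of the path at ωB97M-V/def2-TZVP//B3LYP-D3(BJ)/def2-SVP in the gas phase. The calculation also holds a -4.9 kcal/mol reaction energy in electronic energy between the minima at the two ends of the path at B3LYP-D3(BJ)/def2-SVP in the gas phase. The products show a 5.7 kcal/mol reaction energy in electronic energy between the separate, relaxed molecules of the two sides at ωB97M-V/def2-TZVP//B3LYP-D3(BJ)/def2-SVP in the gas phase. The blind forecast of -12.0 kcal/mol for the reaction energy in electronic energy between the separate, relaxed molecules of the two sides at ωB97M-V/def2-TZVP//B3LYP-D3(BJ)/def2-SVP in the gas phase lies 17.7 kcal/mol under the calculated value.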